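I start with the bonds in `O=[C:2]([N:8]=[N+:6]=[N-:4])[C:7]1(c2ccc(Cl)cc2)CC1>>[N:4]#[N:6].O=[C:2]=[N:8][C:7]1(c2ccc(Cl)cc2)CC1`. C7-N8 has to form. C7-C2 has to break, and N8-N6 has to break. C2-N8 rises to a double bond. N6-N4 is a double bond in the azide group as drawn and a triple bond in the dinitrogen on the right.

Now I read the atoms. C2 is the carbonyl carbon. It carries the oxygen, the azide group through N8, and C7. C7 belongs to a three-membered ring, and it also carries the para-chlorophenyl ring. Nothing in either ring changes as drawn. C7 only swaps C2 for N8 as its partner. N4 and N6 leave as dinitrogen. On the right, the oxygen, C2 and N8 stand in a row with two double bonds.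

As drawn, from left to right, this step is a Curtius rearrangement.

I fix the geometries now. The saddle point and the minima on both sides were optimised at B3LYP-D3(BJ)/def2-SVP, and every other level is a single point on those geometries. How high is the barrier? How far does that number differ from level to level? And what becomes of the reaction energy? I settle the convention: energies are given in electronic energy at B3LYP-D3(BJ)/def2-SVP in the gas phase, unless something else is named, and a barrier is counted from the reactant at its lowest located minimum.

I take the shifts before the barriers, and I begin with the dispersion term alone. At B3LYP-D3(BJ)/def2-SVP, in electronic energy, the D3(BJ) dispersion term moves the barrier, counted from the reactant at its lowest located minimum, by 0.3 kcal/mol, which counts as about the same. I go on to a second functional. Going from B3LYP-D3(BJ)/def2-SVP to M06-2X/6-31G(d)//B3LYP-D3(BJ)/def2-SVP, in electronic energy in the gas phase, lowers the barrier, counted from the reactant at its lowest located minimum, by 2.8 kcal/mol. A third functional comes next, on the basis set of the geometry's own level. Going from B3LYP-D3(BJ)/def2-SVP to ωB97X-D/def2-SVP//B3LYP-D3(BJ)/def2-SVP, in electronic energy in the gas phase, raises the barrier, counted from the reactant at its lowest located minimum, by 3.0 kcal/mol. Then I keep that third functional and change the basis set. Going from B3LYP-D3(BJ)/def2-SVP to ωB97X-D/def2-TZVP//B3LYP-D3(BJ)/def2-SVP, in electronic energy in the gas phase, lowers the barrier, counted from the reactant at its lowest located minimum, by 2.6 kcal/mol.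

Now the barriers themselves, in the same order. The geometry's own level stands at the head, with a 38.1 kcal/mol barrier in electronic energy above the reactant at its lowest located minimum at B3LYP-D3(BJ)/def2-SVP in the gas phase. Next in line I write down a 37.8 kcal/mol barrier in electronic energy above the reactant at its lowest located minimum at B3LYP/def2-SVP//B3LYP-D3(BJ)/def2-SVP in the gas phase. The second functional gives a 35.3 kcal/mol barrier in electronic energy above the reactant at its lowest located minimum at M06-2X/6-31G(d)//B3LYP-D3(BJ)/def2-SVP in the gas phase. The third functional, on the basis set of the geometry's own level, gives a 41.2 kcal/mol barrier in electronic energy above the reactant at its lowest located minimum at ωB97X-D/def2-SVP//B3LYP-D3(BJ)/def2-SVP in the gas phase. Its other basis set gives a 35.6 kcal/mol barrier in electronic energy above the reactant at its lowest located minimum at ωB97X-D/def2-TZVP//B3LYP-D3(BJ)/def2-SVP in the gas phase.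

Now the reaction energies, in that order again. The geometry's own level comes to a -40.8 kcal/mol reaction energy in electronic energy between the separate, relaxed molecules of the two sides at B3LYP-D3(BJ)/def2-SVP in the gas phase. Next I write down a -44.3 kcal/mol reaction energy in electronic energy between the separate, relaxed molecules of the two sides at B3LYP/def2-SVP//B3LYP-D3(BJ)/def2-SVP in the gas phase. The second functional brings a -45.8 kcal/mol reaction energy in electronic energy between the separate, relaxed molecules of the two sides at M06-2X/6-31G(d)//B3LYP-D3(BJ)/def2-SVP in the gas phase. The third functional brings a -43.1 kcal/mol reaction energy in electronic energy between the separate, relaxed molecules of the two sides at ωB97X-D/def2-SVP//B3LYP-D3(BJ)/def2-SVP in the gas phase. Its other basis set closes my list with a -47.7 kcal/mol reaction energy in electronic energy between the separate, relaxed molecules of the two sides at ωB97X-D/def2-TZVP//B3LYP-D3(BJ)/def2-SVP in the gas phase.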